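`CC(=O)[N-:2]/[N+:9](C)=[N:7]/C.CO/[CH:5]=[CH:6]/C>>CO[C@@H:5]1[N:7](C)[N:9](C)[N:2](C(C)=O)[C@H:6]1C`

`CC(=O)[N-:2]/[N+:9](C)=[N:7]/C.C/[CH:6]=[CH:5]/CC#N>>CC(=O)[N:2]1[N:9](C)[N:7](C)[C@H:5](CC#N)[C@H:6]1C`

As drawn, from left to right, either reaction is a 1,3-dipolar cycloaddition of an azimine to an alkene.

A single group separates the two structures: the methoxy member carries a methoxy group on C5 of the alkene, and the cyanomethyl member carries a cyanomethyl group there, a methylene bound to C5 that bears a cyano group. In either member this group stands on an atom that gains a bond. The rest of the drawing is common to both. The alkene joins C5 to C6 by a double bond, and C6 bears a methyl group. The azimine is a chain of three nitrogens: N2 carries an acetyl group and a formal negative charge, N9 in the middle carries a methyl group and a formal positive charge, and N7 carries a methyl group and is joined to N9 by a double bond. Two bonds form, N7-C5 and N2-C6, so both ends of the nitrogen chain become attached to the alkene carbons. As drawn, no bond breaks; N7-N9 drops to a single bond, and so does C5-C6. Each product is an uncharged, saturated ring of five atoms, three nitrogens and two carbons. Every ring atom keeps the group it carried, and the two ring carbons are stereocentres.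

A gap is called only where it is larger than 1.0 kcal/mol; all barriers here come from one level, B3LYP-D3(BJ)/def2-SVP, in the gas phase; a barrier means, for both members, the height above the separated molecules; each structure is optimised at B3LYP-D3(BJ)/def2-SVP, and the harmonic frequencies are computed on it at the same level; for the free energies every molecule counts as an ideal gas at 1 atm and 298.15 K; two freely moving molecules have become one body at the saddle point, which trades translation and rotation for vibration, and the free energy counts this trade where the electronic energy does not.

In electronic energy the barrier is 7.1 kcal/mol for the methoxy member and 4.8 kcal/mol for the cyanomethyl member; between the two lies a gap of 2.3 kcal/mol, the cyanomethyl member being the lower.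

The barriers in free energy are 22.8 kcal/mol for the methoxy member and 21.0 kcal/mol for the cyanomethyl member: the cyanomethyl member has the lower barrier, by 1.8 kcal/mol.

From electronic energy to free energy the methoxy member's barrier moves by +15.7 kcal/mol and the cyanomethyl member's by +16.2 kcal/mol; the cyanomethyl member's barrier less the methoxy member's makes a gap of -2.3 kcal/mol before the change and of -1.8 kcal/mol after, a move of 0.5 kcal/mol.

For the 189 pairs counted in this class, which 162 reactions make up, the same change of the kind of energy moves a barrier by 15.6 kcal/mol in the median and a pair's gap by 0.5 kcal/mol, sizes without sign; eight of ten gaps move by 1.0 kcal/mol or less; the order that is called in electronic energy, in 117 pairs, stands in free energy in 98, is turned round in none and is too close to call in 19; this pair is among those counted.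

For a further pair of this class, the gap in electronic energy carries over to free energy as it is, within 1.0 kcal/mol in eight cases of ten; the barriers themselves move at least twice as far: 15.6 kcal/mol in the median against 0.5 kcal/mol; what is counted is what the change of the kind of energy does to a pair's gap, not the error of the harmonic treatment.

With 0.5 kcal/mol, the move of this pair's gap lies within the allowance of 1.0 kcal/mol; the cyanomethyl member has the lower barrier in electronic energy and in free energy alike: the order holds.

How often such an estimate holds was counted on some computed cases of the class; for further cases it may hold less often.

Outside that comparison, on the same geometries, the more reliable ωB97M-V/def2-TZVP gives electronic barriers of 13.9 kcal/mol for the methoxy member and 12.4 kcal/mol for the cyanomethyl member.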